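Note to self, bonds to track in `C1CC1[C:6]#[CH:5].C[B:4](Cl)[Cl:7]>>C[B:4](Cl)/[CH:5]=[C:6](/C1CC1)[Cl:7]`: C5-B4 forms, C6-Cl7 forms, B4-Cl7 breaks. C5-C6 is drawn triple on the left and double on the right. As drawn, from left to right, this step is a haloboration of an alkyne, boron and the halogen adding to one side over four centres.

Reading the drawing: C5 is the terminal alkyne carbon and carries its hydrogen, C6 carries the cyclopropyl ring, and B4 carries a methyl group and two chlorines. On the right, B4 stands on C5 and Cl7 stands on C6, while the boron keeps its methyl group and its other chlorine. What I want clear for later: when someone says "the barrier" of this step, which number do they mean? How high is the saddle point above the two separated molecules? How far does that number move with the kind of energy, with the level, with the medium?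

Energies are given in electronic energy at ωB97M-V/def2-TZVP//B3LYP-D3(BJ)/def2-SVP in the gas phase and a barrier is counted from the separated molecules, unless something else is named. The starting number for this saddle point is a barrier of 9.8 kcal/mol at ωB97M-V/def2-TZVP//B3LYP-D3(BJ)/def2-SVP in the gas phase, in electronic energy, above the separated molecules. Now walk through the kinds of energy, one at a time. Zero-point energy comes in next, and the step then has a barrier of 10.9 kcal/mol at ωB97M-V/def2-TZVP//B3LYP-D3(BJ)/def2-SVP in the gas phase, in electronic energy with zero-point energy, above the separated molecules. Moving on to enthalpy, the step shows a barrier of 10.3 kcal/mol at ωB97M-V/def2-TZVP//B3LYP-D3(BJ)/def2-SVP in the gas phase, in enthalpy, above the separated molecules. The free energy comes next, and the same step carries a barrier of 24.0 kcal/mol at ωB97M-V/def2-TZVP//B3LYP-D3(BJ)/def2-SVP in the gas phase, in free energy (harmonic, 1 atm), above the separated molecules.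

The treatment of low modes after Grimme puts each vibration's entropy between that of a harmonic oscillator and that of a free rotor, closer to the rotor the softer the vibration, while zero-point energy and enthalpy stay harmonic. With that treatment the step has a barrier of 24.3 kcal/mol at ωB97M-V/def2-TZVP//B3LYP-D3(BJ)/def2-SVP in the gas phase, in free energy (low modes after Grimme, 1 atm), above the separated molecules. Switching the standard state, the low-mode treatment comes to a barrier of 22.4 kcal/mol at ωB97M-V/def2-TZVP//B3LYP-D3(BJ)/def2-SVP in the gas phase, in free energy (low modes after Grimme, 1 M), above the separated molecules. The harmonic treatment on that same standard state comes to a barrier of 22.1 kcal/mol at ωB97M-V/def2-TZVP//B3LYP-D3(BJ)/def2-SVP in the gas phase, in free energy (harmonic, 1 M), above the separated molecules.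

Next, keep the geometries and swap the level. The barrier in electronic energy above the separated molecules in the gas phase, always with the saddle point and the minima on both sides as optimised at B3LYP-D3(BJ)/def2-SVP, comes to 6.2 kcal/mol at B3LYP-D3(BJ)/def2-SVP, 3.5 kcal/mol at B3LYP-D3(BJ)/6-31G(d), 11.4 kcal/mol at ωB97X-D/def2-TZVP and 9.8 kcal/mol at ωB97M-V/def2-TZVP. Then come the offsets from the level that made the geometries. With B3LYP-D3(BJ)/def2-SVP as the reference, B3LYP-D3(BJ)/6-31G(d)//B3LYP-D3(BJ)/def2-SVP gives a barrier, counted from the separated molecules, that is 2.7 kcal/mol lower, in electronic energy in the gas phase. Likewise, with B3LYP-D3(BJ)/def2-SVP as the reference, ωB97X-D/def2-TZVP//B3LYP-D3(BJ)/def2-SVP gives a barrier, counted from the separated molecules, that is 5.2 kcal/mol higher, in electronic energy in the gas phase.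

Solvent comes last, as a continuum, with two models for each of two solvents. The barrier, counted from the separated molecules, falls by 2.6 kcal/mol on the way from the gas phase into a conductor-like polarizable continuum model of toluene, at B3LYP-D3(BJ)/def2-SVP, in electronic energy, and the barrier, counted from the separated molecules, falls by 2.5 kcal/mol on the way from the gas phase into the SMD (solvation model based on density) continuum model of toluene, at B3LYP-D3(BJ)/def2-SVP, in electronic energy. For the other solvent, the barrier, counted from the separated molecules, falls by 5.0 kcal/mol on the way from the gas phase into a conductor-like polarizable continuum model of acetonitrile, at B3LYP-D3(BJ)/def2-SVP, in electronic energy, and the barrier, counted from the separated molecules, falls by 4.9 kcal/mol on the way from the gas phase into the SMD (solvation model based on density) continuum model of acetonitrile, at B3LYP-D3(BJ)/def2-SVP, in electronic energy.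

Last question: where does the step lead? The path has a -14.3 kcal/mol reaction energy at B3LYP-D3(BJ)/def2-SVP in the gas phase, in electronic energy, between the minima at the two ends of the path. It also has a -12.7 kcal/mol reaction energy at ωB97M-V/def2-TZVP//B3LYP-D3(BJ)/def2-SVP in the gas phase, in electronic energy, between the minima at the two ends of the path.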